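`C[C:1](=O)[O:3]/[C:2](C)=[CH:8]\[C:9](CC#N)=[O:7]>>C[C:1](=O)[O:7]/[C:9](CC#N)=[CH:8]\[C:2](C)=[O:3]`

`C[C:1](=O)[O:3]/[C:2](C)=[CH:8]\[C:9](c1ccoc1)=[O:7]>>C[C:1](=O)[O:7]/[C:9](c1ccoc1)=[CH:8]\[C:2](C)=[O:3]`

The pair shown is made of two reactions of a single class: from left to right as drawn, a 1,5-shift of an acyl group between the two oxygens of an enol ester of a 1,3-dicarbonyl compound each time.

One group separates the two reactions: the cyanomethyl member carries a cyanomethyl group on C9, and the 3-furyl member carries a 3-furyl group there. On the left-hand side of each reaction stands an enol acetate, with the acetyl group bonded through its carbon C1 to O3, O3 bonded to C2, and C9 a ketone carbon with O7 as its oxygen. On the right-hand side stands the isomer with the acetyl group on O7 and with C2 as the ketone carbon, O3 as its oxygen. In both members O7-C1 forms and O3-C1 breaks. C9-C8 rises to a double bond and C2-O3 rises to a double bond. O7-C9 drops to a single bond and C8-C2 drops to a single bond. The changed group stands directly on C9, an atom whose bonds change, on both sides of each reaction. C1 stands four bonds from C9 on the left-hand side, through O3, C2 and C8, and two bonds from it on the right-hand side, through O7. In the cyanomethyl member a methylene carbon is the atom bonded to C9, with the cyano group further off. In the 3-furyl member a ring carbon is the atom bonded to C9, with the ring oxygen further off.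

For both members the reaction energy is taken between the reactant and the product, each at its lowest located minimum, right-hand side less left-hand side; the four numbers rest on the structures optimised in the gas phase; the reaction energies compared are electronic ones, from the single level B3LYP-D3(BJ)/def2-SVP; which member has the lower, that is the more negative, reaction energy is said only for differences above 1.0 kcal/mol. In the gas phase the cyanomethyl member shows a reaction energy of 1.3 kcal/mol, the 3-furyl member one of 0.0 kcal/mol; the 3-furyl member's reaction energy is the lower of the two, by 1.3 kcal/mol. For the reaction energy in a conductor-like polarizable continuum model of toluene the calculation returns 1.2 kcal/mol for the cyanomethyl member and -0.1 kcal/mol for the 3-furyl member, so that the 3-furyl member lies 1.3 kcal/mol lower. The difference, the 3-furyl member's reaction energy less the cyanomethyl member's, is what a formal exchange would cost or give: the 3-furyl member's reaction forwards together with the cyanomethyl member's backwards. The step from the gas phase to the conductor-like model of toluene changes the reaction energy of the cyanomethyl member by -0.1 kcal/mol and that of the 3-furyl member by -0.1 kcal/mol: the difference stays at -1.3 kcal/mol, the same to the tenth. From 222 reactions of this class 292 pairs were formed and counted: this change of medium shifts a reaction energy by 0.1 kcal/mol and the difference within a pair by 0.2 kcal/mol, median sizes; in eight pairs out of ten the difference changes by at most 0.4 kcal/mol; 76 pairs can be ranked in the gas phase, and in the conductor-like model of toluene the ranking is unchanged in 63, reversed in none and lost, as too close, in 13; this pair was itself counted. Given a further pair from this class, the difference in the gas phase is kept as the estimate in the conductor-like model of toluene, with 0.4 kcal/mol either way covering eight cases out of ten; of the 76 ranked pairs the ranking survives in 63; single reaction energies are shifted no more than differences in this class: 0.1 kcal/mol against 0.2 kcal/mol in the median; the 0.4 kcal/mol reflects how the differences scatter, not how accurate the continuum model is. The rule holds exactly here: the difference is the same to the tenth at both settings; in the gas phase as in the conductor-like model of toluene, the lower reaction energy belongs to the 3-furyl member.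

How often such an estimate holds was counted on some computed cases of the class; for further cases it may hold less often.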